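The step is drawn as `[Rh+2:4]<-1<-2<-3<-4([O:5]C(=[O:3])C(C)(C)C)(<-[c-]5([c]1(C)[c]4(C)[c]3([c]25C)C)C)<-[n:1]1c2c([nH]cc2)ncc1-c1[cH:6]c(c2C(=O)N(Cc2c1)[C@H](C1CC1)C)C>>[Rh+2:4]<-1<-2<-3<-4<-5(<-[c-]6([c]1([c]2([c]3(C)[c]46C)C)C)C)(<-[O:5]=C([OH:3])C(C)(C)C)[c:6]1c(C)c2c(CN(C2=O)[C@@H](C)C2CC2)cc1-c1[n:1]5c2cc[nH]c2nc1`. Coordinates and energies are those of the neural network potential OrbMol v2. At the far end of the drawing, a cyclopropyl group and a methyl group share one carbon, and that carbon sits on the nitrogen of a five-membered lactam ring. The lactam is fused to a benzene ring, where C6 carries H6 and has a methyl-bearing carbon on one side. The carbon on its other side joins the benzene ring to a six-membered ring with two nitrogens, itself fused to a pyrrole ring. N1 of that ring leads to the metal. In the starting complex Rh4 bears pentamethylcyclopentadienyl and pivalate. O5 is the carboxylate oxygen on the metal, and O3 is its carbonyl oxygen. The drawing leaves it out, but at the start C6 is in contact with Rh4. The step is a carbon-hydrogen cleavage at rhodium in which a bound carboxylate takes the hydrogen. In the drawing Rh4-C6 and H6-O3 form while C6-H6 breaks. Opening the carboxylate chelate comes before this step and is not in the barrier.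

Given the drawing, the type of step and a note on the start, with no number before it, the forecaster took the metal for a cationic, electron-poor centre capped by an electron-rich ring, with N1 anchoring the arene and the free O3 left basic. Part of the cost of bringing the arene to the metal had already been paid, the forecaster reasoned, and a concerted six-membered transfer seemed likely, with the metal acting as an electrophile on C6 while O3 pulled H6 away. The electron-rich tert-butyl carboxylate looked like a good base, whereas the methyl group beside C6 counted against the step, pushing on the ring methyls as the aryl plane rotated, and the biaryl link also had to flatten. The amide-bearing ring seemed to acidify H6 only slightly, and the forecaster judged the barrier moderate, a little above that of an unhindered arene. The product, in the forecaster's view, gained a strong bond from the metal to C6 and kept the neutral acid on its carbonyl oxygen, yet it lost the anionic oxygen donor and carried the methyl crowding, which made the step look mildly uphill. At the saddle point, the forecaster pictured the new bond to C6 as almost formed and the breaking bond as well stretched, with the hydrogen about midway.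

In the starting form Rh4-C6 is 2.54 Å, at the top of the barrier 2.21 Å, in the final form 2.06 Å. The guess of 2.21 Å for Rh4-C6 in the transition structure met the computed value. In the starting form C6-H6 is 1.10 Å, at the top of the barrier 1.34 Å. For C6-H6 in the transition state the guess was 1.38 Å, 0.04 Å too long. At the top of the barrier H6-O3 is 1.31 Å, in the final form 0.99 Å. In the starting form Rh4-N1 is 2.12 Å, at the top of the barrier 2.09 Å, in the final form 2.07 Å. Rh4-O5 is 2.05 Å in the starting form, 2.10 Å at the top of the barrier and 2.16 Å in the final form. The angle C6-H6-O3 is 168° at the top of the barrier. At the top of the barrier the angle N1-Rh4-C6 is 76°, in the final form 78°. The angle O5-Rh4-C6 measures 100° at the top of the barrier.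

OrbMol v2 was fitted to ωB97M-V/def2-TZVPD; a small network taught at that level on like steps corrected the electronic energies. The whole bears a single positive charge, and no counterion was included. Numbers mean gas-phase electronic energy, counted from the starting minimum. The computed step has a 7.8 kcal/mol barrier. A single starting conformer stands behind the barrier. On the barrier the forecaster named 17.0 kcal/mol, which is 9.2 kcal/mol too high. The end lies 5.2 kcal/mol below the start. The guess for the end minus the start, 4.0 kcal/mol, ended up 9.2 kcal/mol too high. The electronic energies hold no zero-point energy, while a hydrogen moves in this step.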